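`C[CH:4]=[C:2]=O.C[CH:3]=[C:6]=O`

Every member starts from the same ketene, `CC=C=O`, and its partner differs from member to member in one group. In `C[CH:4]=[C:2]=O`, C4 carries a methyl group and one hydrogen, and C2 is the central carbon, double-bonded to C4 and to oxygen. The partner is built the same way: C3 carries the group that varies and one hydrogen, and C6 is its central carbon. The varied group therefore sits directly on a reacting atom, right beside C6.

For the bromo member the whole change is `C[CH:4]=[C:2]=O.O=[C:6]=[CH:3]Br>>C[C@@H:4]1[C:2](=O)[C@@H:3](Br)[C:6]1=O`. C4-C6 forms and C2-C3 forms, while C4-C2 drops to a single bond and C3-C6 drops to a single bond. The drawn product has a four-membered carbon ring with two carbonyl groups.

What differs between the members? In the bromo, chloro and fluoro members, a halogen atom is bound to C3. In the methyl, tert-butyl and trifluoromethyl members, C3 is bound to a carbon atom instead. That carbon bears three hydrogens in the methyl member, three methyl groups in the tert-butyl member and three fluorines in the trifluoromethyl member.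

How should the group on C3 change the height of the barrier? The forecaster reasoned that a group pulling electron density away would leave C6 more electron-poor and would give the ketene more to gain by reacting. Fluorine was expected to do this most strongly and to hinder nothing with its tiny size, which should give the fluoro member the lowest barrier. Chlorine and bromine should pull less and grow in size, so their barriers should rise in that order and stay under those of the methyl and tert-butyl members. The forecaster judged that the trifluoromethyl group would pull strongly but would offer no lone pairs to C3 and would stand large beside the forming bond. The forecaster expected that this member would come behind the halogens and ahead of the methyl and tert-butyl members. The methyl group should act as a weak donor on C3, and its barrier should stand above those of all the pulling groups. The forecaster thought that the tert-butyl group would be the same donor with a much larger size, and it reasoned that this size on C3 would hinder the closing of C2-C3 and give the highest barrier of the six.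

How high are the barriers, then? Energies are given in electronic energy at ωB97M-V/def2-TZVP//B3LYP-D3(BJ)/def2-SVP in the gas phase, unless something else is named, and a barrier is counted from the separated molecules. The blind forecast that the barriers would rise in the order the fluoro member, the chloro member, the bromo member, the trifluoromethyl member, the methyl member and the tert-butyl member holds as far as the calculation tells them apart: in rising order of the barrier in electronic energy above the separated molecules at ωB97M-V/def2-TZVP//B3LYP-D3(BJ)/def2-SVP in the gas phase: the fluoro member, 7.8 kcal/mol; the chloro member, 11.4 kcal/mol; the bromo member, 12.6 kcal/mol; the trifluoromethyl member, 15.8 kcal/mol; the methyl member, 18.2 kcal/mol, and the tert-butyl member, 18.5 kcal/mol, about the same. Over the six members the calculation has a range of 10.7 kcal/mol between the lowest and the highest value of the barrier in electronic energy above the separated molecules at ωB97M-V/def2-TZVP//B3LYP-D3(BJ)/def2-SVP in the gas phase in the series.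

The energy of the whole reaction is the first quantity to set beside these barriers. In rising order of the reaction energy in electronic energy between the separate, relaxed molecules of the two sides at ωB97M-V/def2-TZVP//B3LYP-D3(BJ)/def2-SVP in the gas phase: the fluoro member, -36.2 kcal/mol; the chloro member, -31.4 kcal/mol, and the bromo member, -31.0 kcal/mol, and the tert-butyl member, -30.5 kcal/mol, about the same; the methyl member, -29.2 kcal/mol; the trifluoromethyl member, -26.4 kcal/mol. Does the reaction energy go along with the barrier here?

Among the six members, in nine of the eleven pairs that differ in both, the lower barrier in electronic energy above the separated molecules at ωB97M-V/def2-TZVP//B3LYP-D3(BJ)/def2-SVP in the gas phase goes with the lower reaction energy between the separate, relaxed molecules of the two sides, in the other two with the higher; in three further pairs the barrier differs though the reaction energy does not.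

The two forming bonds, C4-C6 and C2-C3, come next. By bond order is meant the Wiberg bond order in the IAO basis, at B3LYP-D3(BJ)/def2-SVP. How far has C4-C6 come at the transition state? In rising order of the share of its change in bond order that C4-C6 has made at the transition state: the fluoro member, 57%; the chloro member, 69%, and the bromo member, 70%, and the methyl member, 70%, and the tert-butyl member, 71%, about the same; the trifluoromethyl member, 77%. Does that share go along with the barrier here?

Among the six members, in seven of the nine pairs that differ in both, the lower barrier in electronic energy above the separated molecules at ωB97M-V/def2-TZVP//B3LYP-D3(BJ)/def2-SVP in the gas phase goes with the smaller share of its change in bond order that C4-C6 has made at the transition state, in the other two with the larger; in five further pairs the barrier differs though that share does not.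

The other forming bond is C2-C3. C4-C6 is further along than C2-C3 at the transition state of the fluoro member, and C2-C3 stands at 9% of its change in bond order at the transition state of the fluoro member. Turning to the trifluoromethyl member, at the transition state of the trifluoromethyl member, C2-C3 is less advanced than C4-C6, and C2-C3 stands at 20% of its change in bond order at the transition state of the trifluoromethyl member.

How evenly do the two forming bonds change across the series? The members with a halogen on C3 carry a synchronicity of 0.28 at the transition state of the fluoro member, a synchronicity of 0.32 at the transition state of the chloro member and a synchronicity of 0.34 at the transition state of the bromo member. The members with carbon on C3 carry a synchronicity of 0.36 at the transition state of the methyl member, a synchronicity of 0.35 at the transition state of the tert-butyl member and a synchronicity of 0.41 at the transition state of the trifluoromethyl member.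

Where on the path do these saddle points stand? The transition state of the fluoro member is early, and the transition state of the chloro member is central.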